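`Br/[CH:6]=[CH:2]/[CH:3]=[CH2:9].O=C[C:5](F)=[CH2:4]`

The ring of reacting atoms at the saddle point has six members, C9, C3, C2, C6, C5 and C4, and it belongs to this step: `Br/[CH:6]=[CH:2]/[CH:3]=[CH2:9].O=C[C:5](F)=[CH2:4]>>O=C[C@@:5]1(F)[C@H:6](Br)[CH:2]=[CH:3][CH2:9][CH2:4]1`. As drawn, from left to right, this step is a Diels-Alder reaction. What do the structures alone tell? Two bonds form, C9-C4 and C6-C5. C3-C2 rises to a double bond, while C9-C3, C2-C6 and C4-C5 each drop to a single bond. C6 carries the bromine, and C5 carries the fluorine and the formyl group. The saddle point is exo, with the formyl group s-cis to the reacting C4-C5 double bond.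

A careful reader asks where the structures come from. The saddle point and the minima on both sides were optimised at B3LYP-D3(BJ)/def2-SVP, and each other level here is a single point on those geometries. Two questions are open: how high is the barrier at the geometry's own level, and how far does the number differ at the others?

Throughout, energies are given in electronic energy at B3LYP-D3(BJ)/def2-SVP in the gas phase and a barrier is counted from the separated molecules, unless something else is named. The calculation gives a 10.2 kcal/mol barrier above the separated molecules, in electronic energy at B3LYP-D3(BJ)/def2-SVP in the gas phase. The two ends of the step stand at a reaction energy of -46.2 kcal/mol between the separate, relaxed molecules of the two sides, in electronic energy at B3LYP-D3(BJ)/def2-SVP in the gas phase.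

Does that barrier stand when the basis set alone is changed? The level to ask is B3LYP-D3(BJ)/def2-TZVP. The step now carries a 13.5 kcal/mol barrier above the separated molecules, in electronic energy at B3LYP-D3(BJ)/def2-TZVP//B3LYP-D3(BJ)/def2-SVP in the gas phase. Beside it stands a reaction energy of -39.4 kcal/mol between the separate, relaxed molecules of the two sides, in electronic energy at B3LYP-D3(BJ)/def2-TZVP//B3LYP-D3(BJ)/def2-SVP in the gas phase. What is the shift? Set against B3LYP-D3(BJ)/def2-SVP, B3LYP-D3(BJ)/def2-TZVP//B3LYP-D3(BJ)/def2-SVP raises the barrier, counted from the separated molecules, by 3.3 kcal/mol; both barriers are in electronic energy in the gas phase.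

Now a different name, with that same basis set: PBE0-D3(BJ)/def2-TZVP. Here the step carries a 10.8 kcal/mol barrier above the separated molecules, in electronic energy at PBE0-D3(BJ)/def2-TZVP//B3LYP-D3(BJ)/def2-SVP in the gas phase. Its ends stand at a reaction energy of -49.7 kcal/mol between the separate, relaxed molecules of the two sides, in electronic energy at PBE0-D3(BJ)/def2-TZVP//B3LYP-D3(BJ)/def2-SVP in the gas phase. How does this sit beside the geometry's own level? Set against B3LYP-D3(BJ)/def2-SVP, PBE0-D3(BJ)/def2-TZVP//B3LYP-D3(BJ)/def2-SVP moves the barrier, counted from the separated molecules, by 0.6 kcal/mol: the two values count as about the same; both barriers are in electronic energy in the gas phase.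

What of M06-2X/6-31G(d), which brings a new name and a new basis set at once? It assigns the step a 13.9 kcal/mol barrier above the separated molecules, in electronic energy at M06-2X/6-31G(d)//B3LYP-D3(BJ)/def2-SVP in the gas phase. For the two ends it has a reaction energy of -52.8 kcal/mol between the separate, relaxed molecules of the two sides, in electronic energy at M06-2X/6-31G(d)//B3LYP-D3(BJ)/def2-SVP in the gas phase. The shift still has to be stated: set against B3LYP-D3(BJ)/def2-SVP, M06-2X/6-31G(d)//B3LYP-D3(BJ)/def2-SVP raises the barrier, counted from the separated molecules, by 3.7 kcal/mol; both barriers are in electronic energy in the gas phase.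

Two levels remain, and each needs its own check. The first, ωB97M-V/def2-TZVP, assigns an 18.1 kcal/mol barrier above the separated molecules, in electronic energy at ωB97M-V/def2-TZVP//B3LYP-D3(BJ)/def2-SVP in the gas phase. For the ends it has a reaction energy of -48.6 kcal/mol between the separate, relaxed molecules of the two sides, in electronic energy at ωB97M-V/def2-TZVP//B3LYP-D3(BJ)/def2-SVP in the gas phase. Against the starting level, set against B3LYP-D3(BJ)/def2-SVP, ωB97M-V/def2-TZVP//B3LYP-D3(BJ)/def2-SVP raises the barrier, counted from the separated molecules, by 7.9 kcal/mol; both barriers are in electronic energy in the gas phase.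

The second, ωB97X-D/def2-TZVP, assigns an 18.1 kcal/mol barrier above the separated molecules, in electronic energy at ωB97X-D/def2-TZVP//B3LYP-D3(BJ)/def2-SVP in the gas phase. For the ends it has a reaction energy of -45.8 kcal/mol between the separate, relaxed molecules of the two sides, in electronic energy at ωB97X-D/def2-TZVP//B3LYP-D3(BJ)/def2-SVP in the gas phase. One shift is still owed: set against B3LYP-D3(BJ)/def2-SVP, ωB97X-D/def2-TZVP//B3LYP-D3(BJ)/def2-SVP raises the barrier, counted from the separated molecules, by 7.9 kcal/mol; both barriers are in electronic energy in the gas phase.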